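What could the forecaster see? Only the drawn structures, the list of bonds that change, and the question. No number of the calculation. I want to walk the same ground, so I begin with the structures too.

The reactant is `C=[C:2](/[C:9](N)=[CH:7]\C)[CH:8](N)[NH2:3]`. C8 carries two amino groups, and one of them is N3 with H3 on it. C8 is bonded to C2. C2 is bonded to C9, and C9 is doubly bonded to C7. I count the atoms H3, N3, C8, C2, C9, C7. Six atoms, so a ring of six at the saddle point.

Now the products, `[H]/[N:3]=[CH:8]\N` and `C=[C:2]=[C:9](N)[CH2:7]C`. I set the drawings side by side. C7-H3 forms. N3-H3 breaks. C8-C2 breaks. C8-N3 rises to a double bond. C9-C2 rises to a double bond. C9-C7 drops to a single bond. One molecule on the left, two on the right.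

That is what the forecaster had. The forecaster reasoned that the amino group on C8 should steady the new carbon-nitrogen double bond and so help the transition state. It reasoned that the amino group on C9 would help as well. Against this, the forecaster argued that the cumulated double bonds of the second product should cost energy, so that the step would run uphill. The forecaster thought the N-H bond strong, and it reasoned that H3 would have to reach a carbon while C8-C2 stretches. The barrier was expected to be that of a demanding fragmentation of this kind. For the geometry, the forecaster pictured C8-C2 as clearly extended. N3-H3 should be stretched, with H3 expected roughly between N3 and C7. With the bond changes thought to be balanced, the transition state should be central.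

Now the saddle point itself. I look at distances before anything else. The calculation gives lengths of 1.20 Å for C7-H3 and 1.67 Å for N3-H3 and 1.79 Å for C8-C2 at the transition state.

Next I want to know how much of each bond is there. A word on the measure: the bond orders are of Wiberg's kind, in the IAO basis and the charges are IAO charges, at B3LYP-D3(BJ)/def2-SVP on the data set's geometries. The calculation shows C7-H3 with a bond order of 0.66 at the transition state, N3-H3 with a bond order of 0.24 and C8-C2 with a bond order of 0.62. On the two breaking bonds: the bond order of N3-H3 at the transition state, 0.24, is smaller than that of C8-C2, 0.62. On the share of change: C7-H3 has made 70% of its change in bond order at the transition state, and N3-H3 has made 74% of its change in bond order. For the carbon-carbon bond, C8-C2 has made 35% of its change in bond order. I commit to that: N3-H3 is further along than C8-C2 at the transition state, and at the transition state, C8-C2 is less advanced than C7-H3. Over the three, the three forming and breaking bonds have made 60% of their change in bond order on average at the transition state. The calculation also gives a synchronicity of 0.79 at the transition state.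

The three bonds that only change order come next. I find C8-N3 with a bond order of 1.36 at the transition state, C9-C2 with a bond order of 1.21 and C9-C7 with a bond order of 1.17.

Where does the charge sit around the moving hydrogen? The calculation puts 0.18 e on H3, -0.61 e on N3 and -0.25 e on C7.

Now I need energies. The convention: barriers are counted from the reactant as the data set optimised it on its own; unless something else is named they are given in electronic energy, in the gas phase, at B3LYP-D3/TZVP. The energies are the RGD1 data set's own, at B3LYP-D3/TZVP; the set assigned the saddle point to this reaction with a trained classifier and reports no path followed from it at a DFT level; bond orders and charges are ours, at B3LYP-D3(BJ)/def2-SVP on the data set's geometries. The calculation gives a barrier in electronic energy at B3LYP-D3/TZVP in the gas phase (above the reactant as the data set optimised it on its own) that comes to 51.8 kcal/mol. For the two sides it gives a reaction energy of 22.8 kcal/mol in electronic energy at B3LYP-D3/TZVP in the gas phase (between the molecules of the two sides, each as the data set optimised it on its own). The way back has a reverse barrier of 29.0 kcal/mol in electronic energy at B3LYP-D3/TZVP in the gas phase (above the separate products, each as the data set optimised it on its own).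

Now item by item. On the barrier: the blind forecast of 38.0 kcal/mol for the barrier in electronic energy at B3LYP-D3/TZVP in the gas phase (above the reactant as the data set optimised it on its own) lies 13.8 kcal/mol under the calculated value. On the N-H distance: the blind forecast of 1.35 Å for N3-H3 at the transition state is 0.32 Å shorter than the calculated value. On the carbon-carbon distance: the forecast of 2.15 Å for C8-C2 is 0.36 Å longer than the calculated value. On the place of the saddle point: the blind forecast that the transition state would be central holds: the saddle point is central.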